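Let us start with what is drawn on the board. The starting ether is `Brc1ccc(/[CH:7]=[CH:8]/[CH2:4][O:5][CH:6]=[CH2:3])cc1`. A vinyl group, C3 and C6, hangs on the oxygen O5. On the other side of O5 sits the methylene carbon C4, then the alkene carbons C8 and C7. C7 carries the bromophenyl ring, with the bromine at the para position, remote from the reacting atoms. C3 and C6 carry only hydrogens.

Now the product, `Brc1ccc([C@@H:7]([CH2:3][CH:6]=[O:5])[CH:8]=[CH2:4])cc1`. Reading one drawing against the other, C3-C7 forms and O5-C4 breaks. C6-O5 rises to a double bond, which gives the aldehyde, and C4-C8 rises to a double bond, which gives the terminal vinyl group. C3-C6 drops to a single bond, and C8-C7 drops to a single bond. C7 ends up as a stereocentre bearing the aryl group. The whole change, written out, is `Brc1ccc(/[CH:7]=[CH:8]/[CH2:4][O:5][CH:6]=[CH2:3])cc1>>Brc1ccc([C@@H:7]([CH2:3][CH:6]=[O:5])[CH:8]=[CH2:4])cc1`.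

Where is the fork? The bonds are the same on both routes and the product is the same. The reacting atoms form a ring of six atoms at the transition state, and that ring can be a boat or a chair. We call the two routes the boat path and the chair path.

What would one say from the structures alone? The forecaster reasoned that a chair would keep the six ring atoms staggered. It reasoned that a boat would set the vinyl ether fragment and the allyl fragment eclipsed, with their pi systems aligned less well for the bond shift. The forecaster thought that the aryl group on C7 would sit closer to the ether fragment in the boat and would give up part of its conjugation there. The remote bromine was expected to change nothing. The forecaster expected that the chair path would have the lower barrier, with a gap somewhat beyond that of an unsubstituted parent.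

Before any energy goes on the board, our convention: unless something else is named, an energy here is an electronic energy at ωB97M-V/def2-TZVP on geometries from B3LYP-D3(BJ)/def2-SVP in the gas phase, and a barrier is counted from the reactant at its lowest located minimum. On the ordering of the two barriers, the blind forecast that the chair path would have the lower barrier holds: the barrier in electronic energy above the reactant at its lowest located minimum at ωB97M-V/def2-TZVP//B3LYP-D3(BJ)/def2-SVP in the gas phase on the boat path, 37.9 kcal/mol, is higher than that on the chair path, 33.6 kcal/mol. As for the size of the separation: the blind forecast of 5.0 kcal/mol for the gap by which the chair path would lie below the other, both barriers taken in electronic energy above the reactant at its lowest located minimum at ωB97M-V/def2-TZVP//B3LYP-D3(BJ)/def2-SVP in the gas phase, came out 0.7 kcal/mol too large, which counts as a hit.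

We write the difference next to the two saddle points: the barrier in electronic energy above the reactant at its lowest located minimum at ωB97M-V/def2-TZVP//B3LYP-D3(BJ)/def2-SVP in the gas phase of the chair path lies 4.3 kcal/mol below that of the boat path. In the calculation, the chair path is favoured over the boat path, of the paths computed. Both routes end at the same aldehyde, and the reaction energy in electronic energy between the separate, relaxed molecules of the two sides at ωB97M-V/def2-TZVP//B3LYP-D3(BJ)/def2-SVP in the gas phase on the boat path, -14.4 kcal/mol, and that on the chair path, -14.4 kcal/mol, are about the same.

Next we ask what sets the two saddle points apart, and for that we need a measure of bonding: by bond order is meant the Wiberg bond order in the IAO basis, at B3LYP-D3(BJ)/def2-SVP. Where along the route do they sit? The transition state is central in both paths. Then the two bonds that are made and cut. At the boat transition state, O5-C4 is further along than C3-C7, and at the chair transition state, C3-C7 is less advanced than O5-C4. What the two share we note once: the two paths are about the same in the mean share of their change in bond order that the two forming and breaking bonds have made and the share of its change in bond order that C3-C7 has made, all at the transition state.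

What differs is the ether bond. For it the computed bond orders say that the share of its change in bond order that O5-C4 has made at the chair transition state, 60%, is smaller than that at the boat transition state, 66%. How evenly are the six changes spread around the ring? Here the synchronicity at the boat transition state, 0.59, is smaller than that at the chair transition state, 0.66.

One last look, at the energies that come with the geometries themselves: the barrier in electronic energy above the reactant at its lowest located minimum at B3LYP-D3(BJ)/def2-SVP in the gas phase on the chair path, 28.4 kcal/mol, is lower than that on the boat path, 31.4 kcal/mol.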